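How high is the barrier that a ring of this kind must cross to leave its starting shape? The case is a single substituted pyranoside, drawn here: `c1c(C[O:2][C@H:1]2[C@H:8]([OH:7])[C@@H:3]([CH2:5]NC(OCc3ccccc3)=O)[O:4][C@H:6]([C@@H:11]2[OH:9])[O:10]C)cccc1`. The same drawing serves for start and end: every bond stays in place, and the atoms travel by turning about the ring bonds. The moving part is the ring C6-C11-C1-C8-C3-O4, closed by the bond from O4 back to C6. The step is a tetrahydropyran ring passing out of its chair. O4 is the ring's sole oxygen, and it joins C3 to C6. Every ring carbon carries a substituent. C6 bears the methoxy group through O10, C11 a hydroxyl group at O9, C1 a benzyloxy group through O2, C8 a hydroxyl group at O7, and C3 the methylene C5, whose nitrogen belongs to a benzyl carbamate. C6 alone among the ring carbons holds O4 and an exocyclic oxygen together. The phenyl rings hang outside the moving part, at the ends of their chains, and nothing is fused to the ring. Both geometries and energies were obtained with a neural network potential, OrbMol v2. The drawing fixes the connections and the configuration at each ring carbon, yet it gives no ring shape. How do these groups stand on the ring at the start, where does the ring go, and what does the journey cost? The potential aims to copy ωB97M-V with def2-TZVPD. In the chair, O10 on C6 is axial, O9 on C11 is axial, O2 on C1 is axial, O7 on C8 is axial and C5 on C3 is axial. A chair with an axial group need not be the lower of the ring's two chairs. The two minima are a chair and a twist-boat. In the chair the ring's puckering amplitude is 0.50 Å, at the transition state 0.53 Å, in the twist-boat 0.73 Å. Attention now turns from shape to energy. Numbers mean gas-phase electronic energy, counted from the starting minimum. The ring makes a climb of 6.3 kcal/mol to the saddle point. The barrier is that of one starting conformer. Counted from the start, the final form is 2.2 kcal/mol higher. The twist-boat then faces a barrier of 4.1 kcal/mol for the way back. Other ways out of this chair, and the other chair, were not computed.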